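A: Start from the drawn structures. The hydrogen member is `C/[CH:8]=[C:7](\N)[CH2:1][CH:6]=O` and the hydroxy member is `C/[C:8](O)=[C:7](\N)[CH2:1][CH:6]=O`. C7 carries the amino group, C1 is the methylene carbon between C7 and the formyl carbon C6, and C8 carries a methyl group in both.

B: And the one change sits on C8 itself, an atom that takes on a new bond.

A: Yes. C1-C8 forms, C7-C6 forms, C1-C6 breaks, and a cyclopropane results, `CC1CC1(N)C=O` or `C[C@@]1(O)C[C@]1(N)C=O`. The reacting atoms make a ring of four atoms at the transition state.

B: What would one say from the structures alone?

A: The forecaster reasoned that the hydroxy group would stabilise the starting alkene and would load the carbon that has to become quaternary. The forecaster judged that oxygen on C8 should stabilise whatever radical or cationic character might develop there. It also expected a contact from the hydroxy hydrogen to the aldehyde oxygen that would be better formed at the folded transition state. The forecaster concluded that the hydroxy member would have the barrier that lies below the other, by a moderate margin.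

B: The convention for the energies, please.

A: Here, what follows is electronic energy at ωB97M-V/def2-TZVP on geometries from B3LYP-D3(BJ)/def2-SVP in the gas phase wherever nothing else is named, with each barrier counted from the minimum at the reactant end of the path. On the order of the two members, the blind forecast that the hydroxy member would have the lower barrier holds: the barrier in electronic energy above the minimum at the reactant end of the path at ωB97M-V/def2-TZVP//B3LYP-D3(BJ)/def2-SVP in the gas phase for the hydrogen member, 69.7 kcal/mol, is higher than that for the hydroxy member, 65.5 kcal/mol.

B: The size of the gap?

A: The blind forecast of 3.0 kcal/mol for the gap by which the hydroxy member would lie below the other, both barriers taken in electronic energy above the minimum at the reactant end of the path at ωB97M-V/def2-TZVP//B3LYP-D3(BJ)/def2-SVP in the gas phase, came out 1.2 kcal/mol too small, which counts as a hit. In the calculation the barrier in electronic energy above the minimum at the reactant end of the path at ωB97M-V/def2-TZVP//B3LYP-D3(BJ)/def2-SVP in the gas phase of the hydroxy member lies 4.2 kcal/mol below that of the hydrogen member.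

B: Where do the two steps end?

A: At the product side, the reaction energy in electronic energy between the minima at the two ends of the path at ωB97M-V/def2-TZVP//B3LYP-D3(BJ)/def2-SVP in the gas phase for the hydrogen member, 5.4 kcal/mol, and that for the hydroxy member, 4.4 kcal/mol, are about the same.

B: Now the transition states. Define your terms.

A: Throughout, by bond order is meant the Wiberg bond order in the IAO basis, by charge the IAO charge, at B3LYP-D3(BJ)/def2-SVP. The changed group stands on C8. The bond to ask about next is C1-C8. In the one, C7-C6 is further along than C1-C8 at the transition state of the hydrogen member, and at the transition state of the hydrogen member, C1-C6 is less advanced than C1-C8.

B: The other member?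

A: There at the transition state of the hydroxy member, C1-C8 is less advanced than C7-C6, and at the transition state of the hydroxy member, C1-C8 is further along than C1-C6. As to position on the path, the transition state is early in both members.

B: How evenly do the bonds change?

A: The calculation finds that the synchronicity at the transition state of the hydrogen member, 0.56, is smaller than that at the transition state of the hydroxy member, 0.62. Beyond that, the two members are about the same in the mean share of their change in bond order that the three forming and breaking bonds have made and the charge on C6, all at the transition state.

B: Then the charges on the ring atoms, beginning at the substituted carbon.

A: On that carbon, the charge on C8 at the transition state of the hydrogen member, -0.10 e, is more negative than that at the transition state of the hydroxy member, 0.27 e. Next door, the charge on C7 at the transition state of the hydrogen member, 0.11 e, is more positive than that at the transition state of the hydroxy member, 0.06 e.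

B: Which charge on C1 goes with which barrier in this pair?

A: In this pair the lower barrier in electronic energy above the minimum at the reactant end of the path at ωB97M-V/def2-TZVP//B3LYP-D3(BJ)/def2-SVP in the gas phase goes with the more negative charge on C1 at the transition state.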